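`CC(=O)c1ccc([C:9]#[CH:4])cc1.C[S:3][OH:8]>>CC(=O)c1ccc(/[CH:9]=[CH:4]/[S@@:3](C)=[O:8])cc1`

`FC(F)(F)[C:9]#[CH:4].C[S:3][OH:8]>>C[S@@:3](/[CH:4]=[CH:9]/C(F)(F)F)=[O:8]`

The two reactions shown share their class: either one, taken from left to right as drawn, is a syn addition of a sulfenic acid to an alkyne over five centres, giving the vinyl sulfoxide.

Common to the 4-acetylphenyl member and the trifluoromethyl member is the sulfenic acid on the left-hand side, with a methyl group on S3, S3 bonded to O8 and O8 bonded to H8. Beside it stands a terminal alkyne: C4 carries a hydrogen atom, C9 carries the varied group, and the two carbons share a triple bond. The right-hand side of each reaction is one molecule, a vinyl sulfoxide. It has two bonds that the left-hand side lacks, C9-H8 and C4-S3, and O8-H8 is gone. C9-C4 is drawn there as a double bond, and the sulfur-oxygen bond is drawn double as well. The one group that is changed is the substituent on C9: a 4-acetylphenyl group in the 4-acetylphenyl member, a trifluoromethyl group in the trifluoromethyl member. On both sides of each reaction this group is bonded directly to C9, an atom whose bonds change, and it sits next to C4, whose bonds change as well. In the 4-acetylphenyl member, the acetyl part lies further off, at the ring position opposite the carbon bonded to C9.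

Right-hand side less left-hand side, taken between the separate, relaxed molecules of the two sides: that is either member's reaction energy; neither the level nor the medium changes: each number is a reaction energy at B3LYP-D3(BJ)/def2-SVP in the gas phase; lower means more negative or less positive, and a lower member is named only where the two differ by more than 1.0 kcal/mol; the structures of reactants and products were optimised once, at B3LYP-D3(BJ)/def2-SVP, and their harmonic frequencies come from that level too; the zero-point-corrected energy of a molecule is its electronic energy together with what its harmonic vibrations hold at absolute zero. The 4-acetylphenyl member has a reaction energy of -26.6 kcal/mol in electronic energy, the trifluoromethyl member one of -32.3 kcal/mol: the trifluoromethyl member is lower in reaction energy by 5.7 kcal/mol. In the zero-point-corrected energy, -23.8 kcal/mol is computed as the reaction energy of the 4-acetylphenyl member, -29.6 kcal/mol as that of the trifluoromethyl member: a difference of 5.8 kcal/mol, and the trifluoromethyl member lies lower. On paper, the trifluoromethyl member's reaction forwards and the 4-acetylphenyl member's backwards add up to an exchange, whose energy is the trifluoromethyl member's reaction energy less the 4-acetylphenyl member's. As the kind of energy changes, the 4-acetylphenyl member's reaction energy shifts by +2.8 kcal/mol, the trifluoromethyl member's by +2.7 kcal/mol; with its sign, the difference is -5.7 kcal/mol before and -5.8 kcal/mol after the change, 0.1 kcal/mol apart. Within the class (217 counted pairs from 172 reactions), the median sizes are 2.9 kcal/mol for the shift of a reaction energy and 0.1 kcal/mol for the change of a difference; in eight pairs out of ten the change stays at 0.2 kcal/mol or less; ranking is possible in electronic energy for 144 pairs: in the zero-point-corrected energy the ranking comes out the same in 143, opposite in none, too close to call in 1; that count includes this pair. Looking ahead to the next pair of this class, estimate the difference in the zero-point-corrected energy by the one in electronic energy; eight times out of ten the two lie within 0.2 kcal/mol; the lower member stays the lower in 143 of 144 pairs that can be ranked; the 0.1 kcal/mol of a difference compares with 2.9 kcal/mol for a reaction energy on its own: at least double; the accuracy of the harmonic treatment is not what these counts test. This pair: a change of 0.1 kcal/mol in the difference, within the 0.2 kcal/mol that covers eight pairs in ten; the trifluoromethyl member stays the lower member, in electronic energy and in the zero-point-corrected energy.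

How often such an estimate holds was counted on some computed cases of the class; for further cases it may hold less often.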